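The reactant `COC(=O)C[C:5]#[N+:1][N-:9][C:3](OC)=[O:7]` has its reacting atoms in one chain. C5 carries a methylene group, and that methylene is bonded to a methyl ester group. N1 is the positively charged nitrogen as drawn, joined to C5 by a triple bond and to N9, which bears the formal negative charge. N9 also carries C3, the carbon of an alkoxycarbonyl group, which holds a methoxy group and the carbonyl oxygen O7. The product is `COC(=O)C[c:5]1[n:1][n:9][c:3](OC)[o:7]1`. The one bond drawn as forming is C5-O7. The product holds a five-membered ring, and the methoxy group and the ester-bearing methylene are attached to it as side groups.

As drawn, from left to right, this step is a ring closure of an N-acyl nitrile imine to a 1,3,4-oxadiazole. The ring closes through the carbonyl oxygen of the alkoxycarbonyl group on nitrogen, not through that group's alkoxy oxygen.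

Several questions are open. How high is the barrier of this step? Which number does each kind of energy assign to the same saddle point? And where does the step end?

For the numbers, what follows is electronic energy at ωB97M-V/def2-TZVP on geometries from B3LYP-D3(BJ)/def2-SVP in the gas phase, with each barrier counted from the reactant at its lowest located minimum, wherever nothing else is named. On that footing, the calculation finds a 9.4 kcal/mol barrier at ωB97M-V/def2-TZVP//B3LYP-D3(BJ)/def2-SVP in the gas phase, in electronic energy, above the reactant at its lowest located minimum. Zero-point energy is the next term to enter, and the same saddle point then stands at a 9.0 kcal/mol barrier at ωB97M-V/def2-TZVP//B3LYP-D3(BJ)/def2-SVP in the gas phase, in electronic energy with zero-point energy, above the reactant at its lowest located minimum. Enthalpy comes next, with an 8.3 kcal/mol barrier at ωB97M-V/def2-TZVP//B3LYP-D3(BJ)/def2-SVP in the gas phase, in enthalpy, above the reactant at its lowest located minimum. Harmonic free energy brings a 10.2 kcal/mol barrier at ωB97M-V/def2-TZVP//B3LYP-D3(BJ)/def2-SVP in the gas phase, in free energy (harmonic, 1 atm), above the reactant at its lowest located minimum.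

The treatment of low modes after Grimme places the entropy of each vibration between that of a harmonic oscillator and that of a free rotor, closer to the rotor the softer the vibration, and it leaves zero-point energy and enthalpy harmonic. With that treatment, the saddle point stands at a 9.8 kcal/mol barrier at ωB97M-V/def2-TZVP//B3LYP-D3(BJ)/def2-SVP in the gas phase, in free energy (low modes after Grimme, 1 atm), above the reactant at its lowest located minimum.

The standard state is the remaining term. In the harmonic treatment, the change of standard state brings a 10.2 kcal/mol barrier at ωB97M-V/def2-TZVP//B3LYP-D3(BJ)/def2-SVP in the gas phase, in free energy (harmonic, 1 M), above the reactant at its lowest located minimum. With low modes after Grimme, the same change brings a 9.8 kcal/mol barrier at ωB97M-V/def2-TZVP//B3LYP-D3(BJ)/def2-SVP in the gas phase, in free energy (low modes after Grimme, 1 M), above the reactant at its lowest located minimum.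

The last question concerns where the step leads. The step has a reaction energy of -35.7 kcal/mol at ωB97M-V/def2-TZVP//B3LYP-D3(BJ)/def2-SVP in the gas phase, in electronic energy, between the minima at the two ends of the path. The calculation also has a reaction energy of -25.7 kcal/mol at B3LYP-D3(BJ)/def2-SVP in the gas phase, in electronic energy, between the minima at the two ends of the path.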